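In `C/[CH:2]=[N:7]/N.N/[CH:3]=[N:1]/O>>C[C@@H:2]1[N:1](O)[C@H:3](N)[N:7]1N` two bonds have to be made, C2-N1 and N7-C3, and the double bonds C2-N7 and C3-N1 have to become single bonds. The steps of its class are taken from two public data sets and computed anew: those in which the same pattern of bonds between the same elements forms, breaks and changes in order. The left-hand molecule, `C/[CH:2]=[N:7]/N`, is a chain of four heavy atoms: a methyl carbon, C2, N7 and a terminal amino nitrogen. C2 and N7 are joined by a double bond. C2 carries the methyl group and one hydrogen, and N7 carries the amino group through a nitrogen-nitrogen single bond. The methyl and amino groups are drawn on opposite sides of that double bond. The right-hand molecule, `N/[CH:3]=[N:1]/O`, is also a chain of four heavy atoms: an amino nitrogen, C3, N1 and a hydroxyl oxygen. C3 and N1 are joined by a double bond. C3 carries the amino group and one hydrogen, and N1 carries the hydroxyl group through a nitrogen-oxygen single bond. The amino and hydroxyl groups are likewise drawn on opposite sides of their double bond. Neither molecule carries a formal charge. No bond of the reactants breaks outright, and no hydrogen passes from one atom to another. C2 takes N1 as a new partner, and N7 takes C3. C2-N7 drops to a single bond, and C3-N1 drops to a single bond. At the transition state the reacting atoms C2, N7, C3 and N1 form a ring of four atoms. The product has a new saturated four-membered ring of alternating carbon and nitrogen, in which C2 bears the methyl group and a hydrogen, C3 the amino group and a hydrogen, N1 the hydroxyl group and N7 the amino group. C2 and C3 are drawn as stereocentres. Counted from the separated molecules: electronic energies, gas phase, geometries from B3LYP-D3(BJ)/def2-SVP throughout. This step's barrier is 62.9 kcal/mol at B3LYP/def2-SVP and 56.4 kcal/mol at B3LYP-D3(BJ)/def2-SVP: it moves by -6.5 kcal/mol. That move has a median of -6.5 kcal/mol in its class (31 steps computed alike) and runs from -6.9 kcal/mol to -5.5 kcal/mol in eight of ten: this step lies inside that span. The barrier at B3LYP/def2-SVP with the class's median added came within 1.0 kcal/mol of the barrier at B3LYP-D3(BJ)/def2-SVP in eight of ten or more of these steps: allow for as much on a next step of the class. For this step the sum is 56.4 kcal/mol and the barrier at B3LYP-D3(BJ)/def2-SVP 56.4 kcal/mol: 0.0 kcal/mol apart, within the allowance; taken as it is, the barrier at B3LYP/def2-SVP misses that at B3LYP-D3(BJ)/def2-SVP by 6.5 kcal/mol; this step is one of the 31 steps counted.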